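`C[C:8]([O:7][C@@H:4](Cl)[CH:1]=[CH2:3])=[CH2:2]`

Six atoms carry every bond change of this rearrangement: C2, C8, O7, C4, C1 and C3. In the reactant `C[C:8]([O:7][C@@H:4](Cl)[CH:1]=[CH2:3])=[CH2:2]` they stand as an open chain, with O7 linking the carbon C8, which holds a methyl group and the methylene end C2, to the chlorine-bearing carbon C4, which holds the vinyl group made of C1 and C3. The two chain ends, C2 and C3, are both terminal methylene carbons. In the product `C[C:8](=[O:7])[CH2:2][CH2:3]/[CH:1]=[CH:4]/Cl` these ends are joined. The bond C2-C3 forms and the bond O7-C4 breaks. Within the drawn structures, C8-O7 rises to a double bond and C4-C1 rises to a double bond, while C2-C8 drops to a single bond and C1-C3 drops to a single bond. What was an ether oxygen ends as a ketone oxygen, and the chlorine ends on an alkene carbon. At the saddle point the reacting atoms form a ring of six atoms, and its shape is a boat.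

The saddle point and the minima on both sides were optimised at B3LYP-D3(BJ)/def2-SVP in the gas phase; every other level enters as a single point on those structures. How high is the barrier of this step, and how far does the number differ among the four levels applied to it? A convention is needed before any energy: barriers are counted from the reactant at its lowest located minimum; unless something else is named they are given in electronic energy, in the gas phase, at B3LYP-D3(BJ)/def2-SVP.

The shifts come ahead of the absolute values, taken from the level of the geometry outward. For the related level with the other basis set, in electronic energy in the gas phase, the change from B3LYP-D3(BJ)/def2-SVP to B3LYP/6-31G(d)//B3LYP-D3(BJ)/def2-SVP moves the barrier, counted from the reactant at its lowest located minimum, by 0.9 kcal/mol, which counts as about the same (this shift includes the effect of dropping the dispersion correction). Next comes a level with a different name and basis set: in electronic energy in the gas phase, the change from B3LYP-D3(BJ)/def2-SVP to M06-2X/6-311+G(d,p)//B3LYP-D3(BJ)/def2-SVP raises the barrier, counted from the reactant at its lowest located minimum, by 5.9 kcal/mol. For the remaining level, in electronic energy in the gas phase, the change from B3LYP-D3(BJ)/def2-SVP to ωB97X-D/6-311+G(d,p)//B3LYP-D3(BJ)/def2-SVP raises the barrier, counted from the reactant at its lowest located minimum, by 4.2 kcal/mol.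

These statements concern this one saddle point and these four levels, and nothing is claimed about which value is the right one. As for the barriers themselves, in the same order of levels, keeping the structures of the saddle point and of the minima on both sides as B3LYP-D3(BJ)/def2-SVP gave them, the barrier in electronic energy above the reactant at its lowest located minimum in the gas phase is 33.2 kcal/mol at B3LYP-D3(BJ)/def2-SVP, 34.1 kcal/mol at B3LYP/6-31G(d), 39.1 kcal/mol at M06-2X/6-311+G(d,p) and 37.4 kcal/mol at ωB97X-D/6-311+G(d,p).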